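How far does the barrier for closing this ring differ from one environment to another?

Let us start with the drawing and read the groups off it: `c1ccc([C:10]([CH:6]=[C:3]=[O:8])=[O:7])cc1.CS[C:9]#[CH:2]>>CS[c:9]1[o:7][c:10](-c2ccccc2)[cH:6][c:3](=[O:8])[cH:2]1`. In the ketene, C10 carries the phenyl group and the carbonyl oxygen O7, and C10 is joined to C6, a carbon with one hydrogen. C6 is joined in turn to C3, the ketene carbon, and C3 bears O8. So the chain O7, C10, C6, C3 runs through four atoms of one molecule, with the phenyl group on C10. In the alkyne, C9 bears the methylthio group through its sulfur, and C2 is the terminal carbon with its hydrogen.

Now look at the other side of the arrow. The product holds a ring of six atoms: O7, C9, C2, C3, C6 and C10. Two new bonds therefore join the partners: O7-C9 forms at one end of the chain and C3-C2 forms at the other. Hence the methylthio group ends up on the ring carbon next to O7, and the hydrogen of C2 sits on the ring carbon next to the one that carries O8. The phenyl group stays on C10, the ring carbon on the other side of O7. Within the ring the remaining bonds are rearranged: O7-C10 drops to a single bond, C10-C6 rises to a double bond, C6-C3 drops to a single bond, and the triple bond C9-C2 drops to a double bond. O8 stands on C3 as the ring carbonyl oxygen.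

How high is the saddle point of this step, and how far does that figure differ from one environment to the next?

Energies are electronic, at B3LYP-D3(BJ)/def2-SVP; the barrier is counted from the complex of the two partners; each number in a solvent rests on single points at the gas-phase geometries and is set against the gas phase; 0.5 kcal/mol or less counts as about the same. The calculation finds a barrier of 11.9 kcal/mol in the gas phase for this step. In the conductor-like model acetonitrile raises the barrier by 0.9 kcal/mol and toluene raises it by 0.5 kcal/mol: the second counts as about the same as in the gas phase. In SMD acetonitrile raises the barrier by 0.9 kcal/mol and toluene leaves it unchanged to the tenth of a kcal/mol: the second counts as about the same as in the gas phase. The conductor-like model and SMD lie within 0.5 kcal/mol of each other in the barrier, for each solvent. By charge is meant the IAO charge. The labelled atoms are O7 and C10 of the carbonyl group, C6, C3 and O8 of the ketene, and C9 and C2 of the alkyne, and at them O7-C9 and C3-C2 form, O7-C10 and C6-C3 drop to a single bond, C10-C6 rises to a double bond and C9-C2 drops to a double bond. The labelled atoms bear 0.13 e less charge, whatever its sign, at the transition state than at the reactant end of the path. Take 100 steps computed alike whose labelled atoms bear over 0.10 e less charge, signs aside, at the transition state: acetonitrile in the conductor-like model lowers the barrier in 31 of them, leaves it about the same in 35 and raises it in 34; this step is among the 34 with the higher barrier; in SMD acetonitrile raises this step's barrier.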